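`C[S:8]Cc1cccc(C(F)(F)F)c1.C[CH2:5][Cl:6]`

Look first at what is drawn, before any energy. S8 carries two groups: a methyl group and a benzyl group. The ring of that benzyl group bears a trifluoromethyl group at a meta position. C5 is a methylene carbon, and it carries a methyl group and Cl6. What do these two molecules do to each other? Here is the reaction as drawn: `C[S:8]Cc1cccc(C(F)(F)F)c1.C[CH2:5][Cl:6]>>C[S@@+:8](Cc1cccc(C(F)(F)F)c1)[CH2:5]C.[Cl-:6]`. As drawn, from left to right, this step is a bimolecular alkylation of a sulfide by an alkyl halide to a sulfonium salt. The new bond S8-C5 forms, and C5-Cl6 breaks. Both partners start with no formal charge. On the right you find a positive charge on S8 and Cl6 as a chloride anion.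

How high would you put the barrier from the structures alone? The forecaster reasoned that sulfur should be a soft nucleophile that attacks alkyl halides well. The forecaster thought that the trifluoromethyl group should draw electron density through the ring and weaken that sulfur. The small methyl group on S8 should leave the approach open. The forecaster expected the methyl group on C5 to raise the barrier slightly. To the forecaster chloride was a reasonable leaving group and no outstanding one. The forecaster assumed that the medium should stabilise the charges developing along the path, which would hold down both the barrier and the product energy. And the end of the step? The forecaster reasoned that an ion pair should lie above the neutral pair, and it expected the weakened nucleophile to add to that. The forecaster inferred a value for the barrier from these points, and it expected the reaction to end uphill.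

Now turn to the calculation. The level is ωB97M-V/def2-TZVP//B3LYP-D3(BJ)/ma-def2-SVP (with p functions on hydrogen) in a conductor-like polarizable continuum model of acetonitrile and the energies are given in electronic energy, unless something else is named; a barrier is counted from the complex of the two partners; the geometries were optimised in that medium too. Take the bare electronic energy first: the calculation finds a 27.6 kcal/mol barrier in electronic energy above the complex of the two partners at ωB97M-V/def2-TZVP//B3LYP-D3(BJ)/ma-def2-SVP (with p functions on hydrogen) in a conductor-like polarizable continuum model of acetonitrile. The blind forecast of 27.0 kcal/mol for the barrier in electronic energy above the complex of the two partners at ωB97M-V/def2-TZVP//B3LYP-D3(BJ)/ma-def2-SVP (with p functions on hydrogen) in a conductor-like polarizable continuum model of acetonitrile came out 0.6 kcal/mol too low, which counts as a hit.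

What happens as you change the kind of energy? Next on the list is a 26.8 kcal/mol barrier in electronic energy with zero-point energy above the complex of the two partners at ωB97M-V/def2-TZVP//B3LYP-D3(BJ)/ma-def2-SVP (with p functions on hydrogen) in a conductor-like polarizable continuum model of acetonitrile. Then you meet a 26.5 kcal/mol barrier in enthalpy above the complex of the two partners at ωB97M-V/def2-TZVP//B3LYP-D3(BJ)/ma-def2-SVP (with p functions on hydrogen) in a conductor-like polarizable continuum model of acetonitrile. Going from electronic energy to enthalpy at B3LYP-D3(BJ)/ma-def2-SVP (with p functions on hydrogen) in a conductor-like polarizable continuum model of acetonitrile lowers the barrier, counted from the complex of the two partners, by 1.1 kcal/mol. Go on and you reach a 27.9 kcal/mol barrier in free energy (harmonic, 1 atm) above the complex of the two partners at ωB97M-V/def2-TZVP//B3LYP-D3(BJ)/ma-def2-SVP (with p functions on hydrogen) in a conductor-like polarizable continuum model of acetonitrile.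

What is the treatment of low modes after Grimme? Each vibration's entropy is placed between that of a harmonic oscillator and that of a free rotor, the softer the vibration the closer to the rotor, while zero-point energy and enthalpy stay harmonic. With that treatment you have a 27.2 kcal/mol barrier in free energy (low modes after Grimme, 1 atm) above the complex of the two partners at ωB97M-V/def2-TZVP//B3LYP-D3(BJ)/ma-def2-SVP (with p functions on hydrogen) in a conductor-like polarizable continuum model of acetonitrile. Going from electronic energy to free energy (low modes after Grimme, 1 atm) at B3LYP-D3(BJ)/ma-def2-SVP (with p functions on hydrogen) in a conductor-like polarizable continuum model of acetonitrile moves the barrier, counted from the complex of the two partners, by 0.4 kcal/mol, which counts as about the same.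

And the standard state? Change it and the harmonic treatment gives a 27.9 kcal/mol barrier in free energy (harmonic, 1 M) above the complex of the two partners at ωB97M-V/def2-TZVP//B3LYP-D3(BJ)/ma-def2-SVP (with p functions on hydrogen) in a conductor-like polarizable continuum model of acetonitrile. The treatment of low modes gives a 27.2 kcal/mol barrier in free energy (low modes after Grimme, 1 M) above the complex of the two partners at ωB97M-V/def2-TZVP//B3LYP-D3(BJ)/ma-def2-SVP (with p functions on hydrogen) in a conductor-like polarizable continuum model of acetonitrile.

Where does the step lead? The geometry calculation finds a reaction energy of -5.4 kcal/mol in electronic energy between the minima at the two ends of the path at B3LYP-D3(BJ)/ma-def2-SVP (with p functions on hydrogen) in a conductor-like polarizable continuum model of acetonitrile. The step ends with a reaction energy of -1.8 kcal/mol in electronic energy between the minima at the two ends of the path at ωB97M-V/def2-TZVP//B3LYP-D3(BJ)/ma-def2-SVP (with p functions on hydrogen) in a conductor-like polarizable continuum model of acetonitrile. The blind forecast of 9.0 kcal/mol for the reaction energy in electronic energy between the minima at the two ends of the path at ωB97M-V/def2-TZVP//B3LYP-D3(BJ)/ma-def2-SVP (with p functions on hydrogen) in a conductor-like polarizable continuum model of acetonitrile came out 10.8 kcal/mol too high.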